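Bonds to make and break, read off `C=[CH:3][CH:4](N)[C:6](=O)[NH:5]C>>N[CH:4]=[C:6]=O.C=[CH:3][NH:5]C`. In this step a carbon-nitrogen bond forms, a carbon-carbon bond breaks, a carbon-nitrogen bond breaks and a carbon-carbon single bond becomes a double bond; the steps of its class, steps that start from one molecule, taken from two public data sets and computed anew, all share this pattern of bonds between the same elements. For the class it counts which bonds change and which of them share an atom, nothing else in the molecule; no member has more than 10 non-hydrogen atoms.

Note to self, by label: N5-C3 forms, C4-C3 breaks, N5-C6 breaks, and C4-C6 rises to a double bond. The reactant is a single open-chain molecule, a secondary amide. C6 is the amide carbon, carrying the carbonyl oxygen and joined to N5. N5 carries a methyl group and one hydrogen. C4 is the carbon next to the carbonyl, and it bears an amino group and one hydrogen. C3 is the inner carbon of a vinyl group on C4, with one hydrogen and a methylene end doubly bonded to it. The four labelled atoms run along the chain in the order C3, C4, C6, N5, and at the saddle point these reacting atoms form a ring of four atoms.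

Two molecules come out of the one. One is a ketene, with the amino group and a hydrogen on C4 and the carbonyl oxygen on C6. The other is an enamine, in which N5 now bears the vinyl group, the methyl group and its hydrogen.

Electronic energies in the gas phase, barriers from the minimum at the reactant end of the path; both levels on geometries from B3LYP-D3(BJ)/def2-SVP. +0.5 kcal/mol: by so much this step's barrier moves from B3LYP-D3(BJ)/def2-SVP, 89.0 kcal/mol, to ωB97M-V/def2-TZVP, 89.5 kcal/mol. In its class, 419 steps computed alike, the same change comes to +3.8 kcal/mol in the median and to between +0.7 kcal/mol and +7.7 kcal/mol in eight of ten: this step lies under the lower end of that span. The class moves by +3.8 kcal/mol in the median, by less than its allowance; on a single step the median may help or not; what carries over to a next step computed alike is the barrier at B3LYP-D3(BJ)/def2-SVP plus the class's median, with an allowance of 3.9 kcal/mol, as an estimate of the barrier at ωB97M-V/def2-TZVP: eight of ten or more of the counted steps lay inside. On this step itself the barrier at B3LYP-D3(BJ)/def2-SVP lies 0.5 kcal/mol from the one at ωB97M-V/def2-TZVP; the median added brings it to 92.8 kcal/mol, 3.3 kcal/mol away: within the allowance; on this step the median added makes the miss larger, not smaller; that allowance is the span's longer side from the median: a step can lie beyond the end nearer the median and within the allowance. This step is one of the 419 steps counted.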